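Which bonds have to be made and broken in `CC/[C:2](=[C:9](\C)[N-:8][N+:10]#[C:5]C)[CH3:1]>>CC[C:2](/[C:9](C)=[N:8]\[N:10]=[CH:5]\C)=[CH2:1]`? H1-C5 forms and H1-C1 breaks.

The step drawn here, read from left to right, is a [1,6] shift of hydrogen from a methyl group, cis to the dipole on the far carbon of the vinyl group, to the nitrile carbon of an N-vinyl nitrile imine, giving an azine. This shift is one of two rival steps of this nitrile imine, and this calculation does not show it to beat the other, ring closure to a 4H-pyrazole.

What is the molecule on the left? Its reacting chain runs through six atoms: C1, C2, C9, N8, N10 and C5. C1 is a methyl carbon bound to C2, and H1 is one of its three hydrogens. C2 also bears an ethyl group and is double-bonded to C9, which carries a methyl group. N8, with a formal negative charge, joins C9 to N10, which has a formal positive charge. N10 is triple-bonded to C5, and C5 carries a methyl group and no hydrogen.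

What stands on the right? The azine is a neutral molecule with no formal charges on N8 or N10. H1 passes from C1 to C5, so C5 bears one hydrogen beside its methyl group, and C1 bears two hydrogens.

Which other drawn bonds differ between the two sides? C1-C2 rises to a double bond, which makes C1 a methylene end on C2. C2-C9 drops to a single bond. C9-N8 rises to a double bond. N10-C5 is triple on the left and double on the right.

Both levels are run on one set of geometries, from B3LYP-D3(BJ)/def2-SVP; each reaction energy is taken between the reactant and the product, each at its lowest located minimum; electronic energies in the gas phase are used throughout.

From B3LYP-D3(BJ)/def2-SVP to ωB97M-V/def2-TZVP this step's reaction energy goes from -20.6 kcal/mol to -28.0 kcal/mol, a shift of -7.4 kcal/mol.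

For this class (99 counted steps), the median shift is -7.2 kcal/mol and eight of ten fall between -8.6 kcal/mol and -5.9 kcal/mol; this step is among those counted and lies inside that span.

Given a further step of the class, the reaction energy at ωB97M-V/def2-TZVP is estimated as the one at B3LYP-D3(BJ)/def2-SVP less 7.2 kcal/mol, with a margin of 1.4 kcal/mol (how far that span reaches from its median); the margin tells how well the one level can stand in for the other in this class, not how accurate either is.

For this step the rule yields -20.6 kcal/mol less 7.2 kcal/mol, that is -27.8 kcal/mol; the value computed at ωB97M-V/def2-TZVP is -28.0 kcal/mol; the two values lie 0.2 kcal/mol apart, inside the margin; if the 7.2 kcal/mol is left out, the gap comes to 7.4 kcal/mol.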